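We begin with the bonds to make and to break, and we write the reaction on the board with its atoms labelled: `[CH:3](=[CH:6]\c1cc(ccc1)Cl)/C(Nc1c(cccc1)Cl)=O.[CH:2]1=[CH:5][CH:4]=[CH:7]C1.C1CCCCC1NC(=S)Nc1cc(cc(c1)C(F)(F)F)C(F)(F)F>>c1ccc(Cl)c(NC(=O)[C@H:3]2[C@@H:2]3C[C@H:7]([C@@H:6]2c2cc(ccc2)Cl)[CH:4]=[CH:5]3)c1.C(F)(c1cc(cc(c1)C(F)(F)F)NC(NC1CCCCC1)=S)(F)F`. C6-C7 and C3-C2 form. C3-C6 becomes a single bond, and so do C7-C4 and C5-C2, while C4-C5 becomes double. As drawn, the step is a Diels-Alder reaction of an unsaturated carbonyl compound with a thiourea beside it.

Now let us look at what sits on the reacting atoms. C3 carries the amide carbonyl, whose nitrogen bears a chlorophenyl ring, and C6 carries a second chlorophenyl ring. The ring methylene of the cyclopentadiene links C7 and C2, and in the product it bridges the new ring. The aryl cyclohexyl thiourea stands on both sides of the arrow, drawn the same. Both energies and geometries were taken from a neural network potential, OrbMol v2. The potential was built to copy ωB97M-V with def2-TZVPD. A small network trained on similar steps at the potential's target DFT level corrected both geometries and energies.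

C3 and C6 carry different groups, so we ask: do the new bonds look alike at the saddle point? Which one is the shorter there? In the calculation, C6-C7 at the saddle point, 2.13 Å, is shorter than C3-C2, 2.28 Å. Beside these we can write C6-C7 measuring 1.57 Å in the path's last minimum and C3-C2 measuring 1.57 Å at the product end.

How far has each bond changed at the saddle point? Throughout, the bond orders are Wiberg's, computed with GFN2-xTB. For the new bonds we read C6-C7 with a bond order of 0.36 at the transition state and C3-C2 with a bond order of 0.28. In the substrate we read C3-C6 with a bond order of 1.41. In the cyclopentadiene we have C7-C4 with a bond order of 1.43, C4-C5 with a bond order of 1.41 and C5-C2 with a bond order of 1.47.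

Now we turn to the energy. For what comes next, counting starts at the reactant-side minimum, in gas-phase electronic energy; at the start of the path the molecules form one complex. How high is the climb? The step costs a 20.4 kcal/mol barrier. And where does the step finish? The calculation puts it at an energy of reaction of -19.0 kcal/mol, between the minima at either end, the products lying together as one complex. Only one starting conformer and arrangement of the partners was followed. A hydrogen bond that is not drawn joins a hydrogen on nitrogen of the aryl cyclohexyl thiourea to a carbonyl oxygen at all three points. The carbonyl group on the alkene lies under the diene (endo), and the other approach is not told here.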